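Which bonds change in `C[C@@H:6]1[CH:8]=[C:2](Cl)[CH2:7][C:9]1=[O:4]>>C/[CH:6]=[CH:8]/[C:2](Cl)=[CH2:7].[C-:9]#[O+:4]`, and what does the calculation give for the barrier of this step?

Two bonds have to be broken, C6-C9 and C7-C9, and no pair of atoms that is unbonded in the reactant has to be joined. As drawn, from left to right, this step is a cheletropic loss of carbon monoxide from a cyclic ketone to a diene.

The reactant `C[C@@H:6]1[CH:8]=[C:2](Cl)[CH2:7][C:9]1=[O:4]` is a five-membered ring made of C6, C8, C2, C7 and C9. C9 is the carbonyl carbon: it is double-bonded to O4, and its two ring neighbours are C6 and C7. C6 is a stereocentre and bears a methyl group and one hydrogen. C8 bears one hydrogen and is double-bonded to C2, which bears the chlorine. C7 is a methylene group joined to C2 and C9.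

Both bonds that break end at C9, so that atom leaves the ring with O4 as one unit, and the four other ring atoms stay as an open chain in the order C6, C8, C2, C7. C6-C8 rises to a double bond, C2-C7 rises to a double bond, and C8-C2 drops to a single bond. The open-chain product is the diene `C/[CH:6]=[CH:8]/[C:2](Cl)=[CH2:7]`. In it, C6 is an alkene carbon bearing the methyl group and one hydrogen, the double bond between C6 and C8 is drawn trans, and C7 is a methylene end. The second product is carbon monoxide, `[C-:9]#[O+:4]`, in which C9-O4, a double bond in the reactant, is drawn as a triple bond, with a formal negative charge on C9 and a formal positive charge on O4.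

Barriers from the reactant at its lowest located minimum, in electronic energy, in the gas phase, on geometries optimised at B3LYP-D3(BJ)/def2-SVP. From B3LYP-D3(BJ)/def2-SVP to B3LYP-D3(BJ)/def2-TZVP this step's barrier goes from 51.6 kcal/mol to 47.9 kcal/mol: by -3.7 kcal/mol. For that change the class's median is -3.5 kcal/mol over 378 steps computed alike; eight of ten lie between -4.0 kcal/mol and -2.7 kcal/mol; this step lies inside that span. The barrier at B3LYP-D3(BJ)/def2-SVP with the class's median added came within 0.8 kcal/mol of the barrier at B3LYP-D3(BJ)/def2-TZVP in eight of ten or more of these steps: allow for as much on a next step of the class. For this step too the sum came within the allowance: 48.1 kcal/mol, 0.2 kcal/mol from its barrier at B3LYP-D3(BJ)/def2-TZVP.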